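`c1ccc([C:8]#[N+:7][S-:6])cc1.C/[CH:9]=[CH:4]/c1ccoc1`

What changes in this ring closure when the 3-furyl group on C4 is swapped for a methylsulfonyl group?

Let us take it slowly. That group on C4 is the single change; every other atom stays as it was. Here is the 3-furyl member: `c1ccc([C:8]#[N+:7][S-:6])cc1.C/[CH:9]=[CH:4]/c1ccoc1>>C[C@@H:9]1[S:6][N:7]=[C:8](c2ccccc2)[C@H:4]1c1ccoc1`. And here is the methylsulfonyl member: `c1ccc([C:8]#[N+:7][S-:6])cc1.CS(=O)(=O)/[CH:4]=[CH:9]/C>>CS(=O)(=O)[C@H:4]1[C:8](c2ccccc2)=[N:7][S:6][C@@H:9]1C`. Read them side by side. In each, C4 and C9 are the two carbons of the alkene, and C9 carries a methyl group. The other partner, `[S-:6][N+:7]#[C:8]c1ccccc1`, brings a chain of three atoms: C8 with its phenyl ring, then N7, then S6. Two bonds form, C8-C4 and S6-C9, C4-C9 drops to a single bond, and N7-C8 drops from a triple to a double bond. The product holds a five-membered ring.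

Now place the change. The varied group stands directly on C4, one of the atoms that takes a new bond, and C9, the other alkene carbon, is its neighbour. That gives us some questions to carry along. How high is the barrier for each member? What happens at C4 itself? What happens at S6, the atom that bonds to C9? How evenly do the new bonds develop?

Begin with the barrier. For the energies, the level is ωB97M-V/def2-TZVP//B3LYP-D3(BJ)/def2-SVP in the gas phase, the energies are given in electronic energy and a barrier is counted from the separated molecules, unless something else is named. The calculation finds that from the methylsulfonyl member to the 3-furyl member the barrier in electronic energy above the separated molecules at ωB97M-V/def2-TZVP//B3LYP-D3(BJ)/def2-SVP in the gas phase goes up by 1.8 kcal/mol, from 6.6 kcal/mol to 8.4 kcal/mol.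

Now look at the two transition states. For what comes next, by bond order is meant the Wiberg bond order in the IAO basis, by charge the IAO charge, at B3LYP-D3(BJ)/def2-SVP. As for their place on the path, the transition state is early in both members. Look then at the forming bonds as a pair and at C9: the two members are about the same in the mean share of their change in bond order that the two forming bonds have made and the charge on C9, all at the transition state.

Turn to C4, the carbon that holds the varied group. The charge on C4 at the transition state of the 3-furyl member, -0.17 e, is more positive than that at the transition state of the methylsulfonyl member, -0.44 e. The partner of C4 in the new bond shows 0.12 e on C8 at the transition state of the 3-furyl member, beside 0.14 e on C8 at the transition state of the methylsulfonyl member.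

How evenly do the bonds change in each member? The synchronicity at the transition state of the 3-furyl member, 0.94, is larger than that at the transition state of the methylsulfonyl member, 0.83. S6-C9 and C8-C4 are about equally far along at the transition state of the 3-furyl member.

Where does the step end? For that, the calculation has it that the reaction energy in electronic energy between the separate, relaxed molecules of the two sides at ωB97M-V/def2-TZVP//B3LYP-D3(BJ)/def2-SVP in the gas phase for the methylsulfonyl member, -51.9 kcal/mol, is lower than that for the 3-furyl member, -49.8 kcal/mol. The calculation also holds a second pair of barriers to set beside the one we began with: the barrier in electronic energy above the separated molecules at B3LYP-D3(BJ)/def2-SVP in the gas phase for the 3-furyl member, 5.0 kcal/mol, is higher than that for the methylsulfonyl member, 0.6 kcal/mol.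

Now the remaining end of the new ring. S6 is the atom that bonds to C9, the neighbour of C4. What charge does S6 carry at the transition state? The charge on S6 at the transition state of the methylsulfonyl member, 0.07 e, is more positive than that at the transition state of the 3-furyl member, 0.02 e.

Does the charge on S6 go along with the barrier in this pair?

In this pair the lower barrier in electronic energy above the separated molecules at ωB97M-V/def2-TZVP//B3LYP-D3(BJ)/def2-SVP in the gas phase goes with the more positive charge on S6 at the transition state.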